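Student: In `C[CH:5]([N:3]=[O:9])/[C:4](N)=[N:1]\O>>C/[CH:5]=[C:4](\N)[N:1](O)[N:3]=[O:9]`, what does it take to make N1-N3 and break C5-N3?

Tutor: The steps classed with this one are steps that start from one molecule, taken from a public data set and computed anew; they share one pattern of bonds with it: a nitrogen-nitrogen bond forms, a carbon-nitrogen bond breaks, a carbon-carbon single bond becomes a double bond and a carbon-nitrogen double bond becomes a single bond. The class takes in which changing bonds share an atom and leaves out all else in a structure; in size the members go up to 9 non-hydrogen atoms. Let us read this step from the drawing. The reactant is one open-chain molecule with C5, C4 and N1 in a row. C5 carries a methyl group, a hydrogen and a nitroso group, whose nitrogen N3 is joined to C5 and bears O9 by a double bond. C4 carries an amino group and is joined to N1 by a double bond, and N1 carries a hydroxyl group. N3 is the atom that changes partner: C5-N3 breaks and N1-N3 forms, with N1 lying two bonds from C5 in the reactant. C5-C4 rises to a double bond, and C4-N1 drops to a single bond. At the saddle point four of the five labelled atoms form a ring, and the fifth lies outside it. In the product C5 and C4 share the new double bond, with C5 bearing the methyl group and its hydrogen and C4 the amino group, and N1 now has three single bonds: to C4, to its hydroxyl oxygen and to N3. B3LYP-D3(BJ)/def2-SVP, gas phase, for energies, geometries and harmonic frequencies alike; in this class one molecule passes through the saddle point, and both barriers count from the minimum at the reactant end of the path. To the electronic barrier is added the change in zero-point energy, the energy that a molecule's vibrations keep even at absolute zero. This step's barrier goes from 27.8 kcal/mol in electronic energy to 26.0 kcal/mol with zero-point energy: by -1.8 kcal/mol. Among 56 steps of this class the correction runs from -2.8 kcal/mol to -1.5 kcal/mol in four cases of five, with -2.1 kcal/mol as its median; the step told here lies inside that range. On a further step of the class take 2.1 kcal/mol off the electronic barrier and keep a margin of 0.7 kcal/mol: that held in at least four of five counted steps. For this step the median correction gives 25.7 kcal/mol, the computed barrier 26.0 kcal/mol: a gap of 0.3 kcal/mol, inside the margin. On the same geometries the more reliable ωB97M-V/def2-TZVP gives this step an electronic barrier of 36.6 kcal/mol.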